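We begin with the drawing on the board, `C/[CH:3]=[CH:7]/[CH:2]=[CH2:1].Fc1cc(F)cc(C[CH:9]=[O:8])c1>>C[C@@H:3]1[CH:7]=[CH:2][CH2:1][C@@H:9](Cc2cc(F)cc(F)c2)[O:8]1`. The diene `[CH2:1]=[CH:2]/[CH:7]=[CH:3]/C` has a methyl group on C3, and C3 is itself a reacting atom: C3-O8 forms there, while C1-C9 forms at the methylene end of the diene. The second member has the diene `[CH2:1]=[CH:2][CH:7]=[CH2:3]`, with hydrogen on C3. Both members share the aldehyde `[O:8]=[CH:9]Cc1cc(F)cc(F)c1`, whose C9 carries a methylene group leading to the difluorophenyl ring. The product `C[C@@H:3]1[CH:7]=[CH:2][CH2:1][C@@H:9](Cc2cc(F)cc(F)c2)[O:8]1` has a ring of six atoms. Along the way C2-C7 rises to a double bond, and C1-C2, C7-C3 and C9-O8 each drops to a single bond.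

What should one methyl group on a reacting carbon do to the barrier? From the structures alone, one would expect the methyl group to feed the conjugated system and to place the larger lobe of the filled frontier orbital on C1. The forecaster reasoned that this polarization would help the bond to the carbonyl carbon C9. It judged that the penalty for a methyl group at C3 would be small, and it expected a slight gain from dispersion. It concluded that the methyl member would have the lower barrier, and it put a figure on the gap.

The setting, unless another is named: electronic energy, ωB97M-V/def2-TZVP//B3LYP-D3(BJ)/def2-SVP, the gas phase, with a barrier measured from the separated molecules. The blind forecast that the methyl member would have the lower barrier holds: the barrier in electronic energy above the separated molecules at ωB97M-V/def2-TZVP//B3LYP-D3(BJ)/def2-SVP in the gas phase for the hydrogen member, 24.3 kcal/mol, is higher than that for the methyl member, 20.6 kcal/mol. As to the size of the gap, the blind forecast of 1.5 kcal/mol for the gap by which the methyl member would lie below the other, both barriers taken in electronic energy above the separated molecules at ωB97M-V/def2-TZVP//B3LYP-D3(BJ)/def2-SVP in the gas phase, came out 2.2 kcal/mol too small. Set side by side, the barrier in electronic energy above the separated molecules at ωB97M-V/def2-TZVP//B3LYP-D3(BJ)/def2-SVP in the gas phase of the methyl member lies 3.7 kcal/mol below that of the hydrogen member.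

How do the two transition states look? The methyl group stands on C3. The bond to ask about next is C3-O8, and then C1-C9. Bond orders are Wiberg bond orders in the IAO basis and charges are IAO charges, at B3LYP-D3(BJ)/def2-SVP. Looking at both transition states, the two members are about the same in the share of its change in bond order that C1-C9 has made, the share of its change in bond order that C3-O8 has made, the charge on C1 and the charge on C9, all at the transition state. Along the path, the transition state is central in both members.

What do the two atoms of C3-O8 carry? At the carbon, the charge on C3 at the transition state of the methyl member, 0.04 e, is more positive than that at the transition state of the hydrogen member, -0.12 e. At the oxygen, the charge on O8 at the transition state of the methyl member, -0.48 e, is more negative than that at the transition state of the hydrogen member, -0.45 e.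

Now we go to the end of the step, where the ring is closed. Between the two sides, the reaction energy in electronic energy between the separate, relaxed molecules of the two sides at ωB97M-V/def2-TZVP//B3LYP-D3(BJ)/def2-SVP in the gas phase for the hydrogen member, -29.2 kcal/mol, and that for the methyl member, -29.8 kcal/mol, are about the same. We finish on the barriers again: the barrier in electronic energy above the separated molecules at B3LYP-D3(BJ)/def2-SVP in the gas phase for the hydrogen member, 18.4 kcal/mol, is higher than that for the methyl member, 15.1 kcal/mol.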